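Notes to self, on this one step. What sits on the reacting atoms: in `C[C:5](C)=[S+:1][O-:3]` C5 carries two methyl groups and is drawn double-bonded to S1, S1 carries the formal plus charge, and O3 on S1 carries the formal minus charge. That gives a chain of three atoms, C5, S1 and O3, with carbon at one end and oxygen at the other. The partner is `FC(F)(F)[C:6]#[CH:4]`: C4 and C6 share the triple bond, C6 carries the trifluoromethyl group, and C4 is the terminal carbon with its one hydrogen.

Now the product as drawn, `C[C:5]1(C)[S:1][O:3][C:6](C(F)(F)F)=[CH:4]1`. Go round its ring: C5, S1, O3, C6, C4 and back to C5, so there are five ring atoms. C5 is joined to C4, and O3 is joined to C6. So the two methyl groups stand on the ring carbon next to S1, the trifluoromethyl group stands on the ring carbon next to O3, and C4 with its hydrogen lies between C5 and C6. The formal charges on S1 and O3 are gone.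

Bond by bond, then. Two new bonds appear, C5-C4 and O3-C6. C5-S1 drops to a single bond. C4-C6, a triple bond in the partner, is a double bond inside the product ring. S1-O3 is drawn single on both sides, so the drawing alone says nothing on that one.

At the saddle point the reacting atoms form a ring of five atoms: C5, S1, O3, C6 and C4. How high is that saddle point?

Each number in a solvent rests on single points at the gas-phase geometries, in electronic energy at B3LYP-D3(BJ)/def2-SVP, and is set against the gas phase; the barrier is counted from the complex of the two partners; up to 0.5 kcal/mol counts as about the same. The calculation gives this step a barrier of 17.5 kcal/mol in the gas phase. The conductor-like model raises the barrier by 1.2 kcal/mol in acetonitrile and raises it by 0.6 kcal/mol in toluene. The two methyl groups stay on C5 from start to end. SMD raises the barrier by 0.6 kcal/mol in acetonitrile and raises it by 0.2 kcal/mol in toluene: the second counts as about the same as in the gas phase. The trifluoromethyl group stays on C6 from start to end. The two continuum models part most for acetonitrile: SMD gives a barrier 0.6 kcal/mol lower than the conductor-like model. By charge is meant the IAO charge. The labelled atoms as drawn are C5 with its two methyl groups, S1, O3, and the triple-bond carbons C4 and C6; at them C5-C4 and O3-C6 form, C5-S1 drops to a single bond, and C4-C6 drops to a double bond. At the transition state the labelled atoms bear 0.38 e less charge, signs aside, than at the reactant end of the path. In every 100 steps computed alike whose labelled atoms bear over 0.10 e less charge, signs aside, at the transition state, acetonitrile in the conductor-like model lowers the barrier in 31, raises it in 33 and leaves it about the same in 36: this step belongs to the 33 with the higher barrier; in SMD acetonitrile raises this step's barrier.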